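`CC(C)(C)[N:7]=[N+:8]=[N-:2].CN(C)[CH:5]=[CH2:3]`

Two bonds have to be made here, N7-C3 and N2-C5, and none has to be broken outright: `CC(C)(C)[N:7]=[N+:8]=[N-:2].CN(C)[CH:5]=[CH2:3]>>CN(C)[C@@H:5]1[N:2]=[N:8][N:7](C(C)(C)C)[CH2:3]1`. On the left, the azide `CC(C)(C)[N:7]=[N+:8]=[N-:2]` is a chain of three nitrogens, N7, N8 and N2, with the tert-butyl group on N7, the formal positive charge on N8 and the formal negative charge on the end atom N2. Its partner is the alkene `CN(C)[CH:5]=[CH2:3]`, with a dimethylamino group on C5 and a plain methylene end at C3.

Now I read the labels across the arrow. N7, the nitrogen that holds the tert-butyl group, is joined to the methylene carbon C3 in the drawn product. N2, the end nitrogen, is joined to C5, the carbon with the dimethylamino group. The new ring in `CN(C)[C@@H:5]1[N:2]=[N:8][N:7](C(C)(C)C)[CH2:3]1` has five atoms: N7, N8, N2, C5 and C3. N7-N8 drops to a single bond, and C3-C5 drops to a single bond. As drawn, N2 and N8 share a double bond in the ring, and the product carries no formal charges. Neither the tert-butyl group nor the dimethylamino group has a bond that changes in the drawing.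

As drawn, from left to right, this step is a 1,3-dipolar cycloaddition of an azide to an alkene.

What I want from the calculation is where the top of the climb lies, how high it stands and what the whole step is worth. Unless the sentence names something else, read every energy as electronic energy at B3LYP-D3(BJ)/def2-SVP in the gas phase and every barrier as measured from the complex of the two partners. By bond order is meant the Wiberg bond order in the IAO basis, by charge the IAO charge.

The two distances to watch are N7-C3 and N2-C5. 24% of the way along the stretch of the path in which the bonds change, the electronic energy at B3LYP-D3(BJ)/def2-SVP in the gas phase lies 23.1 kcal/mol above the complex of the two partners; N7-C3 measures 2.29 Å (bond order 0.16), N2-C5 measures 2.40 Å (0.14).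

Where does the transition state lie? The transition state lies at 46% of the stretch of the path in which the bonds change. Judged by how far the bond changes have come, the transition state is early.

How high does the top stand? The climb comes out as a 27.9 kcal/mol barrier above the complex of the two partners, in electronic energy at B3LYP-D3(BJ)/def2-SVP in the gas phase. Alongside it stands a 32.4 kcal/mol barrier above the complex of the two partners, in electronic energy at ωB97M-V/def2-TZVP//B3LYP-D3(BJ)/def2-SVP in the gas phase. Along the path the bonds change in one stage.

Then look at N7-C3 and N2-C5 again. 74% of the way along the stretch of the path in which the bonds change, the electronic energy at B3LYP-D3(BJ)/def2-SVP in the gas phase lies 16.5 kcal/mol above the complex of the two partners; N7-C3 measures 1.73 Å (bond order 0.79), N2-C5 measures 1.88 Å (0.67). The path goes on beyond the point at 74% of that stretch: the energy there is still 31.5 kcal/mol above the minimum at the product end of the path. For the whole step the calculation gives a -15.0 kcal/mol reaction energy between the minima at the two ends of the path, in electronic energy at B3LYP-D3(BJ)/def2-SVP in the gas phase.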